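Good, let us start with the drawing. Here is the ethyl member: `CS(=O)(=O)[N:4]=[N+:3]=[N-:5].CC[C:9]#[CH:7]>>CC[c:9]1[n:5][n:3][n:4](S(C)(=O)=O)[cH:7]1`. On the left stands `CS(=O)(=O)[N:4]=[N+:3]=[N-:5]`, a chain of three nitrogens: N4 carries the sulfonyl group, N3 stands in the middle, and N5 is the open end of the chain. The other partner is `[CH:7]#[C:9]CC`, and its triple bond joins C7 and C9. What sits on those two carbons? C7 carries a hydrogen, and C9 carries the ethyl group. Now read across the arrow: two bonds form, N4-C7 and N5-C9, and the product `CC[c:9]1[cH:7][n:4](S(C)(=O)=O)[n:3][n:5]1` has a ring of five atoms, with the sulfonyl group on N4 and the ethyl group on C9.

All twelve members make these same two bonds. The nitrogen chain stays as it is, C7 keeps its hydrogen, and only the group on C9 varies. You can see that this group stands directly on an atom that takes up a new bond. How can you sort the twelve? Look at the atom bonded to C9. In the methyl, ethyl, tert-butyl and hydroxymethyl members it is a saturated carbon. In the 2-thienyl, 4-fluorophenyl, 3-pyridyl and 2-pyridyl members it is a ring carbon. In the 2-pyridyl member the ring nitrogen is bonded to that carbon, and in the 3-pyridyl member one carbon stands between them. The remaining four put another element on C9: oxygen in the methoxy member, `C#COC`; sulfur in the methylthio member, `C#CSC`; boron in the dimethoxyboryl member, `C#CB(OC)OC`; and silicon in the trimethylsilyl member, `C#C[Si](C)(C)C`.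

That leaves you with open questions. How high is the climb for each member, and what changes along with it?

Start with the climb. Unless the sentence names something else, read every energy as electronic energy at ωB97M-V/def2-TZVP on geometries from B3LYP-D3(BJ)/def2-SVP in the gas phase and every barrier as measured from the separated molecules. The lowest barriers in electronic energy above the separated molecules at ωB97M-V/def2-TZVP//B3LYP-D3(BJ)/def2-SVP in the gas phase in the series are about the same: 17.4 kcal/mol for the dimethoxyboryl member and 17.4 kcal/mol for the trimethylsilyl member. The highest barrier in electronic energy above the separated molecules at ωB97M-V/def2-TZVP//B3LYP-D3(BJ)/def2-SVP in the gas phase in the series is 22.6 kcal/mol, for the methoxy member. Across the twelve you have a range of 5.2 kcal/mol between the lowest and the highest value of the barrier in electronic energy above the separated molecules at ωB97M-V/def2-TZVP//B3LYP-D3(BJ)/def2-SVP in the gas phase in the series.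

Where do the others stand? Pair the ethyl member with a ring on C9, and the barrier in electronic energy above the separated molecules at ωB97M-V/def2-TZVP//B3LYP-D3(BJ)/def2-SVP in the gas phase for the ethyl member, 19.8 kcal/mol, and that for the 2-thienyl member, 20.6 kcal/mol, are about the same. Two ring members come next, and the barrier in electronic energy above the separated molecules at ωB97M-V/def2-TZVP//B3LYP-D3(BJ)/def2-SVP in the gas phase for the 4-fluorophenyl member, 21.0 kcal/mol, and that for the 3-pyridyl member, 20.9 kcal/mol, are about the same. Now a saturated carbon beside a ring once again: the barrier in electronic energy above the separated molecules at ωB97M-V/def2-TZVP//B3LYP-D3(BJ)/def2-SVP in the gas phase for the methyl member, 20.4 kcal/mol, and that for the 2-pyridyl member, 20.0 kcal/mol, are about the same. Among the groups bonded through a saturated carbon, the barrier in electronic energy above the separated molecules at ωB97M-V/def2-TZVP//B3LYP-D3(BJ)/def2-SVP in the gas phase for the tert-butyl member, 19.7 kcal/mol, and that for the hydroxymethyl member, 18.8 kcal/mol, are about the same. One member is still open, and for it you have an 18.8 kcal/mol barrier in electronic energy above the separated molecules at ωB97M-V/def2-TZVP//B3LYP-D3(BJ)/def2-SVP in the gas phase for the methylthio member.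

Take one further quantity at a time, beginning with the energy of the whole reaction. For the trimethylsilyl group, the calculation arrives at a reaction energy of -60.1 kcal/mol in electronic energy between the separate, relaxed molecules of the two sides at ωB97M-V/def2-TZVP//B3LYP-D3(BJ)/def2-SVP in the gas phase for the trimethylsilyl member. The dimethoxyboryl group brings a reaction energy of -63.6 kcal/mol in electronic energy between the separate, relaxed molecules of the two sides at ωB97M-V/def2-TZVP//B3LYP-D3(BJ)/def2-SVP in the gas phase for the dimethoxyboryl member. You can set beside these a reaction energy of -66.2 kcal/mol in electronic energy between the separate, relaxed molecules of the two sides at ωB97M-V/def2-TZVP//B3LYP-D3(BJ)/def2-SVP in the gas phase for the ethyl member. The 2-pyridyl ring comes with a reaction energy of -70.9 kcal/mol in electronic energy between the separate, relaxed molecules of the two sides at ωB97M-V/def2-TZVP//B3LYP-D3(BJ)/def2-SVP in the gas phase for the 2-pyridyl member. Last stands a reaction energy of -73.9 kcal/mol in electronic energy between the separate, relaxed molecules of the two sides at ωB97M-V/def2-TZVP//B3LYP-D3(BJ)/def2-SVP in the gas phase for the methoxy member. Does the reaction energy go along with the barrier here?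

Among the twelve members, in thirty-three of the thirty-seven pairs that differ in both, the lower barrier in electronic energy above the separated molecules at ωB97M-V/def2-TZVP//B3LYP-D3(BJ)/def2-SVP in the gas phase goes with the higher reaction energy between the separate, relaxed molecules of the two sides, in the other four with the lower; in six further pairs the barrier differs though the reaction energy does not.

Turn now to the two new bonds. How far have they come at the saddle point? By bond order is meant the Wiberg bond order in the IAO basis, at B3LYP-D3(BJ)/def2-SVP. The transition state is early in all twelve members. Take the dimethoxyboryl group as a case: N4-C7 has made 26% of its change in bond order at the transition state of the dimethoxyboryl member, and N5-C9 has made 23% of its change in bond order. At the transition state of the dimethoxyboryl member, N4-C7 and N5-C9 are about equally far along. The 2-pyridyl ring gives the same verdict, as N4-C7 and N5-C9 are about equally far along at the transition state of the 2-pyridyl member.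

What do the distances look like? The optimised structures have an N4-C7 distance of 2.08 Å at the transition state of the dimethoxyboryl member, an N4-C7 distance of 2.09 Å at the transition state of the 2-pyridyl member and an N4-C7 distance of 2.13 Å at the transition state of the methylthio member. Beside them you can put an N4-C7 distance of 2.14 Å at the transition state of the trimethylsilyl member, an N4-C7 distance of 2.14 Å at the transition state of the 3-pyridyl member and an N4-C7 distance of 2.16 Å at the transition state of the 4-fluorophenyl member. The saturated carbons give an N4-C7 distance of 2.18 Å at the transition state of the methyl member, an N4-C7 distance of 2.19 Å at the transition state of the ethyl member and an N4-C7 distance of 2.19 Å at the transition state of the tert-butyl member. Does the N4-C7 distance at the transition state go along with the barrier?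

Among the twelve members, in eighteen of the twenty-four pairs that differ in both, the lower barrier in electronic energy above the separated molecules at ωB97M-V/def2-TZVP//B3LYP-D3(BJ)/def2-SVP in the gas phase goes with the shorter N4-C7 distance at the transition state, in the other six with the longer; in nineteen further pairs the barrier differs though that distance does not.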